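What does the step `Clc1cccc(-c2cccc[n:6]2)c1.C[C:1](=[O:8])[O:7][OH:9]>>Clc1cccc(-c2cccc[n+:6]2[O-:9])c1.C[C:1]([OH:8])=[O:7]` do to its bonds, atom by atom, and where does it stand in its class?

As drawn, from left to right, this step is an oxidation of a pyridine at nitrogen to its N-oxide by a peracid.

On the left side, N6 is the ring nitrogen of `Clc1cccc(-c2cccc[n:6]2)c1`, and it carries neither a hydrogen atom nor a formal charge. One ring neighbour of N6 is a carbon that bears the aryl substituent, a phenyl ring with a chlorine atom meta to the link between the two rings. The other ring neighbour of N6 is a carbon with a hydrogen atom on it. The partner `C[C:1](=[O:8])[O:7][OH:9]` is peracetic acid. Its C1 bears a methyl group, a double bond to O8 and a single bond to O7, and O7 is joined through the peroxide link to O9, which holds H9.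

The right side holds `[O-:9][n+:6]1ccccc1-c1cccc(Cl)c1`, with a formal plus charge on N6 and a formal minus charge on O9, and `C[C:1](=[O:7])[OH:8]`, which is acetic acid. Two bonds form: N6-O9 and H9-O8. Two bonds break: O9-O7 and O9-H9. O9 passes from O7 to N6, and H9 passes from O9 to O8. O7-C1 rises to a double bond, and C1-O8 drops to a single bond.

Each reaction energy is taken between the separate, relaxed molecules of the two sides; the energies are electronic, in the gas phase; one set of geometries, optimised at B3LYP-D3(BJ)/def2-SVP, serves both levels.

The reaction energy of this step is -23.3 kcal/mol at B3LYP-D3(BJ)/def2-SVP, -19.6 kcal/mol at ωB97M-V/def2-TZVP, a shift of +3.7 kcal/mol.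

In this class, with 58 steps counted, the shift has its median at +4.1 kcal/mol; +3.8 kcal/mol to +5.0 kcal/mol holds eight of ten; among those counted, this step lies under that span.

Given a further step of the class, add 4.1 kcal/mol to the value at B3LYP-D3(BJ)/def2-SVP, and the result estimates its reaction energy at ωB97M-V/def2-TZVP, allowing 0.9 kcal/mol, that span's farthest reach from its median; the margin tells how well the one level can stand in for the other in this class, not how accurate either is.

On this step: -23.3 kcal/mol plus 4.1 kcal/mol gives -19.2 kcal/mol; the calculation at ωB97M-V/def2-TZVP has -19.6 kcal/mol, 0.4 kcal/mol away, inside the margin; since the margin is the span's longer side, a step beyond the end nearer the median can still lie inside it.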